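`C[C:7](C)=[C:5]=O.c1coc([C:4]#[CH:9])c1`

Two methyl groups sit on C7 of the ketene `C[C:7](C)=[C:5]=O`, and the neighbouring C5 carries the ketene oxygen through a carbon-oxygen double bond, in addition to its double bond to C7. In the alkyne `c1coc([C:4]#[CH:9])c1`, C4 bears a furan ring, joined through the ring carbon next to the furan oxygen, and the terminal carbon C9 bears one hydrogen. The reaction as drawn is `C[C:7](C)=[C:5]=O.c1coc([C:4]#[CH:9])c1>>C[C:7]1(C)[C:5](=O)[C:4](c2ccco2)=[CH:9]1`. As drawn, from left to right, this step is a [2+2] cycloaddition of a ketene with an alkyne to a cyclobutenone.

Each partner brings one multiple bond to the step: C7-C5 in the ketene and C4-C9 in the alkyne. Two bonds form between the partners, and none breaks. C7-C9 forms between the carbon with the two methyl groups and the alkyne carbon with the hydrogen. C5-C4 forms between the carbon with the oxygen and the alkyne carbon with the furan ring. C7-C5 drops to a single bond, and C4-C9 drops to a double bond. The carbon-oxygen double bond at C5 stands on both sides of the arrow, and the furan ring and the two methyl groups stay as they are drawn in the reactants. New in the product `C[C:7]1(C)[C:5](=O)[C:4](c2ccco2)=[CH:9]1` is a four-membered carbon ring: C7 now bears its two methyl groups as a saturated ring carbon, C5 is a ring carbonyl carbon, and C4 and C9 are the two ends of the ring double bond, with the furan ring on C4 and the hydrogen on C9.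

Counted from the separated molecules: electronic energies, gas phase, geometries from B3LYP-D3(BJ)/def2-SVP throughout. This step's barrier reads 23.0 kcal/mol at B3LYP-D3(BJ)/def2-SVP and 29.0 kcal/mol at ωB97M-V/def2-TZVP, a move by +6.0 kcal/mol. The 51 steps of its class computed alike show +6.7 kcal/mol in the median for that change, eight of ten between +5.7 kcal/mol and +7.8 kcal/mol: this step lies inside that span. For a next step of this class computed alike: add the class's median to the barrier at B3LYP-D3(BJ)/def2-SVP and allow for 1.1 kcal/mol: in eight of ten or more of these steps the sum lay that near the barrier at ωB97M-V/def2-TZVP. For this step the sum is 29.7 kcal/mol and the barrier at ωB97M-V/def2-TZVP 29.0 kcal/mol: 0.7 kcal/mol apart, within the allowance; without the median added the miss is 6.0 kcal/mol; this step is itself among the 51 steps counted.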